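What happens at the reacting atoms when formic acid meets this carbodiimide, and which groups sit on them?

Let us start from the drawing, with its labels on the reacting atoms: `C[N:4]=[C:7]=Nc1ccc([N+](=O)[O-])cc1.[O:8]=[CH:9][OH:2]>>C[NH:4]/[C:7](=N/c1ccc([N+](=O)[O-])cc1)[O:8][CH:9]=[O:2]`.

The step drawn here, read from left to right, is an addition of a carboxylic acid to a carbodiimide over a ring of six, giving the O-acylisourea.

The carbodiimide has C7 at its centre, a carbon with two double bonds and no hydrogen. One of its nitrogens, N4, carries a methyl group. The other nitrogen has no label and carries a para-nitrophenyl group, a benzene ring with a nitro group para to that nitrogen. The partner is formic acid. Its carbon, C9, bears one hydrogen, the carbonyl oxygen O8 and the hydroxyl oxygen O2, and O2 holds the hydrogen H2.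

Now the bonds. H2 passes from O2 to N4: O2-H2 breaks and N4-H2 forms. O8 attaches to C7, and C7-O8 is a new bond. N4-C7 drops to a single bond, and N4 ends up bearing its methyl group, the former H2 and C7. At the acid's carbon, O8-C9 drops to a single bond and C9-O2 rises to a double bond. The oxygen that began as the carbonyl oxygen is now the bridge between C7 and C9, and the one that began as the hydroxyl oxygen is the new carbonyl oxygen. In the product, C7 has single bonds to N4 and O8 and a double bond to the nitrogen with the para-nitrophenyl group, and C9 is a formyl carbon on O8.

Each barrier stands above the separated molecules; nothing was optimised in a solvent model: the gas-phase geometries are kept, and the energy in such a model is computed on them as they are; one level serves throughout, B3LYP-D3(BJ)/def2-SVP, and the energies are electronic.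

For this step a barrier of 2.3 kcal/mol in the gas phase stands beside one of 4.8 kcal/mol in a conductor-like polarizable continuum model of toluene: the change of medium shifts the barrier by +2.5 kcal/mol.

In the class as counted, 53 steps, a median shift of +2.4 kcal/mol is found, and a span of +1.8 kcal/mol to +2.6 kcal/mol for eight of ten; this step belongs to those counted and lies within that span.

Where a further step of this class comes in, the barrier in the gas phase plus 2.4 kcal/mol serves as the estimate of the one in the conductor-like model of toluene, in most cases within 0.6 kcal/mol, the span's greatest distance from the median; such a margin leaves the continuum model's own error aside.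

Carried out on this step, the rule gives 2.3 kcal/mol plus 2.4 kcal/mol, that is 4.7 kcal/mol; in the conductor-like model of toluene the calculation finds 4.8 kcal/mol, so that 0.1 kcal/mol lies between the two, inside the margin; the barrier in the gas phase, left as it is, lies 2.5 kcal/mol from the value computed in the conductor-like model of toluene.

How often such an estimate holds was counted on some computed cases of the class; for further cases it may hold less often.

With the geometries unchanged, a better level, ωB97M-V/def2-TZVP, gives this step a gas-phase barrier of 9.1 kcal/mol.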